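Which groups sit on or next to the reacting atoms? The reaction as drawn is `O=[S@@:9](c1ccccc1)[O:4][CH2:2][C:8]#[C:3]C1CC1>>O=[S@@:9](c1ccccc1)(=[O:4])[C:3](C1CC1)=[C:8]=[CH2:2]`, with a phenyl ring on S9 and a cyclopropyl ring on C3. As drawn, from left to right, this step is a [2,3] rearrangement of a propargyl sulfinate to an allenyl sulfone.

How are the reacting atoms linked in the reactant? S9 carries, beside the phenyl ring, an unlabelled oxygen joined by a double bond and O4 joined by a single bond. O4 is bonded to the methylene carbon C2, C2 is bonded to C8, and C8 is joined to C3 by a triple bond.

Which bonds are made and broken? C3-S9 forms, a new bond between the sulfur and the alkyne carbon that holds the cyclopropyl ring. C2-O4 breaks.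

What becomes of the bonds that lie between these two? O4-S9 rises to a double bond. C8-C2 rises to a double bond. C3-C8 is a triple bond in the reactant and a double bond in the product.

What does the product look like at these atoms? S9 now has four groups: the phenyl ring, two oxygens joined by double bonds, and C3. C8 is the middle atom of a chain of three carbons, with a double bond to each side and C2 as the methylene end.

What do the reacting atoms form at the saddle point? There S9, O4, C2, C8 and C3 form a ring of five atoms.

As its zero a barrier has the reactant at its lowest located minimum; nothing was optimised in a solvent model: the gas-phase geometries are kept, and the energy in such a model is computed on them as they are; barriers are told in electronic energy, at B3LYP-D3(BJ)/def2-SVP. For this step the calculation gives a barrier of 31.7 kcal/mol in the gas phase and of 31.0 kcal/mol in a conductor-like polarizable continuum model of acetonitrile: a change of -0.7 kcal/mol. Taking the 79 counted steps of the class together, the median shift of the barrier is -1.9 kcal/mol; eight of ten lie between -3.1 kcal/mol and -1.3 kcal/mol; this step belongs to those counted and lies above that span. For a further step that belongs to this class, take 1.9 kcal/mol off the value in the gas phase, and the result estimates that step's barrier in the conductor-like model of acetonitrile, plus or minus 1.2 kcal/mol, the farthest that the span runs from its median; the margin is on the shift alone, not on how true the continuum model is; at 1.2 kcal/mol the margin is over half of the median's 1.9 kcal/mol: the rule says which way the barrier shifts rather than how far. This step's barrier by the rule is 31.7 kcal/mol less 1.9 kcal/mol, which is 29.8 kcal/mol; computed in the conductor-like model of acetonitrile, the barrier is 31.0 kcal/mol; the gap, 1.2 kcal/mol, lies inside the margin; with nothing taken off the gap would be 0.7 kcal/mol: on this step the rule does worse than leaving the barrier as it is; a step past the span's end nearer the median may still be inside the margin, which goes by the longer side.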